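In `CCC[c:9]1[n:10][n:7][cH:6][n:3][n:4]1` a propyl group sits on C9 and a hydrogen on C6, and in `CO[C:8]#[CH:11]` a methoxy group sits on C8 and a hydrogen on C11. The product side is the single molecule `CCC[C@:9]12[N:10]=[N:7][C@H:6]([N:3]=[N:4]1)[C:8](OC)=[CH:11]2`. The step drawn here, read from left to right, is a Diels-Alder reaction of an azine with an alkyne. The azine is a ring of six atoms, four of them nitrogen, with its two carbons opposite each other. Its partner is methoxyethyne, a terminal alkyne. Two bonds are new on the product side: C9-C11 forms between the propyl-bearing ring carbon and the terminal alkyne carbon, and C6-C8 forms between the ring carbon that bears hydrogen and the alkyne carbon that bears the methoxy group. No bond is gone. C9-N4, C9-N10, N3-C6 and N7-C6 each drops to a single bond. N4-N3 and N10-N7 each rises to a double bond. C11-C8 is a triple bond in the alkyne and a double bond in the product. C9 and C6 are the bridgeheads of the bicyclic product, linked through N10 and N7, through N4 and N3, and through C11 and C8. C9 is bonded to the propyl chain, N4, N10 and C11; C6 is bonded to hydrogen, N3, N7 and C8. One set of geometries, optimised at B3LYP-D3(BJ)/def2-SVP, serves both levels; electronic energies in the gas phase are used throughout; a reaction energy is the difference between the separate, relaxed molecules of the two sides. From M06-2X/def2-TZVP to ωB97M-V/def2-TZVP this step's reaction energy goes from -44.9 kcal/mol to -48.5 kcal/mol; the shift is -3.6 kcal/mol. In this class, with 182 steps counted, the shift has its median at -3.1 kcal/mol; -4.0 kcal/mol to -2.2 kcal/mol holds eight of ten; among those counted, this step lies inside that span. Given a further step of the class, the class's rule gives that step's reaction energy at ωB97M-V/def2-TZVP as the one at M06-2X/def2-TZVP less 3.1 kcal/mol, give or take 0.9 kcal/mol (how far that span reaches from its median); the margin is on the shift between the two levels alone, not on how accurate either level is. Applied to this step, the rule turns -44.9 kcal/mol into -48.0 kcal/mol (less 3.1 kcal/mol), where ωB97M-V/def2-TZVP gives -48.5 kcal/mol; the two values lie 0.5 kcal/mol apart, inside the margin; taken over unchanged, the value at M06-2X/def2-TZVP would lie 3.6 kcal/mol from the one at ωB97M-V/def2-TZVP.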